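Bonds to make and break in `c1cncc([C:7]#[N+:9][N-:6][C:4]2=[C:1]([CH3:3])CCC2)c1>>c1cncc(/[CH:7]=[N:9]/[N:6]=[C:4]2/CCC[C:1]2=[CH2:3])c1`: H3-C7 forms and H3-C3 breaks. As drawn, from left to right, this step is a [1,6] shift of hydrogen from a methyl group, cis to the dipole on the far carbon of the vinyl group, to the nitrile carbon of an N-vinyl nitrile imine, giving an azine. This shift is one of two rival steps of this nitrile imine, and this calculation does not show it to beat the other, ring closure to a 4H-pyrazole.

Start with the reactant and its dipole. C7 carries a pyridine ring, attached through the ring carbon two bonds away from the ring nitrogen, and it is triply bonded to N9. N9 has the formal plus charge and N6 the formal minus charge. N6 is singly bonded to C4, a member of a five-membered carbocycle in which C4 is doubly bonded to C1 and the other three ring atoms are methylene carbons. C1 carries the methyl group, C3, and H3 is one of the three hydrogens on C3. C7 bears no hydrogen in the reactant. Counting along the chain between the two carbons that exchange H3 gives C3, C1, C4, N6, N9, C7: six atoms.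

In the product, `[CH2:3]=[C:1]1CCC/[C:4]1=[N:6]/[N:9]=[CH:7]/c1cccnc1`, C7 bears the former H3, and N9-C7 is a double bond where the reactant has a triple bond. C4-N6 rises to a double bond, C1-C4 drops to a single bond and C3-C1 rises to a double bond, which leaves C3 as a methylene end on the ring. The formal charges on N9 and N6 are gone.

Barriers from the reactant at its lowest located minimum, in electronic energy, in the gas phase, on geometries optimised at B3LYP-D3(BJ)/def2-SVP. 28.1 kcal/mol at B3LYP/def2-SVP, 25.4 kcal/mol at B3LYP-D3(BJ)/def2-SVP: this step's barrier moves by -2.7 kcal/mol between the two. In its class the 99 steps computed alike have a median move of -2.5 kcal/mol; eight of ten of those steps lie between -3.3 kcal/mol and -0.9 kcal/mol: this step lies inside that span. For a next step of this class computed alike, add the class's median to its barrier at B3LYP/def2-SVP and allow 1.6 kcal/mol either way for the barrier at B3LYP-D3(BJ)/def2-SVP: it held in eight of ten or more of these steps. Taken as it is, this step's barrier at B3LYP/def2-SVP misses the one at B3LYP-D3(BJ)/def2-SVP by 2.7 kcal/mol; the sum comes to 25.6 kcal/mol with the median, 0.2 kcal/mol away: within the allowance. The 99 steps counted include this step.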